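Take nothing on trust; start from what is drawn. At the reactant end of the path stand two separate molecules, the azide `CN=[N+]=[N-]` and the alkyne `C#CCOC(=O)OC`. With labels on the reacting atoms, the step is drawn as `C[N:9]=[N+:1]=[N-:4].COC(=O)OC[C:5]#[CH:3]>>COC(=O)OC[c:5]1[n:4][n:1][n:9](C)[cH:3]1`. As drawn, from left to right, this step is a 1,3-dipolar cycloaddition of an azide to an alkyne.

Check the drawing atom by atom. The azide is a chain of three nitrogens: N9 carries the methyl group, N1 sits in the middle with the formal plus charge, and N4 is the end atom with the formal minus charge. The alkyne has two carbons joined by a triple bond: C3 carries the hydrogen, and C5 carries the methylene group that leads on to the carbonate. On the right of the arrow, the five atoms N9, N1, N4, C5 and C3 stand in one ring, with the methyl group still on N9 and the methylene group still on C5. Two bonds form: N9-C3 and N4-C5. What the drawing leaves open is where the transition state lies, how high it stands, and whether the two new bonds change together or one after the other.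

For the numbers, what follows is electronic energy at B3LYP-D3(BJ)/def2-SVP in the gas phase, with each barrier counted from the complex of the two partners, wherever nothing else is named. Bond orders are Wiberg bond orders in the IAO basis.

How far apart are N9 and C3, and N4 and C5, near the start of the stretch in which the bonds change? 1% of the way along the stretch of the path in which the bonds change, the electronic energy at B3LYP-D3(BJ)/def2-SVP in the gas phase lies 13.7 kcal/mol above the complex of the two partners; N9-C3 measures 2.45 Å (bond order 0.08), N4-C5 measures 2.57 Å (0.06).

Where on this stretch does the transition state lie? 30% of the stretch of the path in which the bonds change lies before the transition state. How far have the bond changes come there? Judged by how far the bond changes have come at the transition state, 21% on average (under 40% early, over 60% late), the transition state is early; the per cent of the stretch says where it lies on the way, which is another measure. How high is that saddle point? The calculation finds a 19.7 kcal/mol barrier at B3LYP-D3(BJ)/def2-SVP in the gas phase, in electronic energy, above the complex of the two partners. Beside it stands a 22.6 kcal/mol barrier at ωB97M-V/def2-TZVP//B3LYP-D3(BJ)/def2-SVP in the gas phase, in electronic energy, above the complex of the two partners.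

Which of N9-C3 and N4-C5 has come further at the transition state? N9-C3 and N4-C5 are about equally far along at the transition state. And along the path, do they change together, or one after the other? Along the path N9-C3 and N4-C5 change together. At what point does each reach half of its change? N9-C3 has made half of its change by 54% of the stretch of the path in which the bonds change, and N4-C5 has made half of its change by 56% of that stretch. The path has a single stage.

What do N9-C3 and N4-C5 look like further down the stretch, past the saddle point? 74% of the way along the stretch of the path in which the bonds change, the electronic energy at B3LYP-D3(BJ)/def2-SVP in the gas phase lies 16.8 kcal/mol below the complex of the two partners; N9-C3 measures 1.67 Å (bond order 0.92), N4-C5 measures 1.71 Å (0.92). From the point at 74% of that stretch the energy has 55.1 kcal/mol yet to fall to the minimum at the product end of the path. For the step as a whole, the calculation gives a reaction energy of -71.9 kcal/mol at B3LYP-D3(BJ)/def2-SVP in the gas phase, in electronic energy, between the minima at the two ends of the path.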